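In the step `C[O:6][CH2:7][N:4](C)[CH2:8]O>>C[N:4]=[CH2:7].C[O:6][CH2:8]O`, the nitrogen N4 of the starting amine carries three carbon groups: a methyl group and the two methylene carbons C7 and C8. C7 bears a methoxy group through its oxygen O6, and C8 bears a hydroxyl group. By its class are meant the steps of two public data sets, computed anew, that share its pattern of bonds formed, broken and changed in order between the same elements.

The reactant is one neutral, open-chain molecule, a tertiary amine with no multiple bond and no formal charge as drawn. Each methylene carbon is bonded to N4 and to one oxygen, so N4 has an oxygen two bonds away on either side. Both methylene carbons keep their two hydrogens through the step, and no bond to hydrogen changes. The methyl group on N4, the methyl group on O6 and the hydroxyl group on C8 stay on the same atoms on both sides of the arrow.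

Four bonds change, all among four atoms. C8-N4 breaks. C7-O6 breaks. C8-O6 forms. C7-N4 rises to a double bond. The methoxy group changes carbon, from C7 to C8, and the one molecule comes apart into two neutral molecules. At the saddle point N4, C7, O6 and C8 form a ring of four atoms.

One product is the imine `[CH2:7]=[N:4]C`, whose new feature is the carbon-nitrogen double bond; N4 now bears its methyl group and C7. The other is methoxymethanol, `C[O:6][CH2:8]O`, in which C8 now bears two oxygens, its hydroxyl group and O6.

Both barriers are electronic energies in the gas phase, counted from the minimum at the reactant end of the path, on geometries from B3LYP-D3(BJ)/def2-SVP. This step's barrier is 87.5 kcal/mol at B3LYP/def2-SVP and 87.7 kcal/mol at B3LYP-D3(BJ)/def2-SVP: it moves by +0.2 kcal/mol. In its class, 143 steps computed alike, the same change comes to -0.3 kcal/mol in the median and to between -1.0 kcal/mol and +0.3 kcal/mol in eight of ten: this step lies inside that span. A small median move, -0.3 kcal/mol: what counts on a next step of this class computed alike is the allowance, 0.7 kcal/mol around the barrier at B3LYP/def2-SVP with the median added: it held in eight of ten or more of these steps. This step's own sum, 87.2 kcal/mol, misses its barrier at B3LYP-D3(BJ)/def2-SVP by 0.5 kcal/mol: within the allowance; without the median added the miss is 0.2 kcal/mol; this step is one of the 143 steps counted.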